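Notes to self on the ring closure of `[CH:5]#[N+:7][CH2-:9]` with `CN(C)/[CH:4]=[CH:8]/C#N`. Bonds to write down: C5-C4 forms and C9-C8 forms. These are the only bonds made, and as drawn no bond is broken outright. C4-C8 is the alkene double bond of the second molecule and drops to a single bond in the product, while C5-N7 drops from a triple to a double bond. C4 carries the dimethylamino group, C8 carries the cyano group. In the small partner, C5 and C9 are the two carbon ends and N7 stands between them. So each end of the three-atom unit takes one alkene carbon, and a ring closes. The product `CN(C)[C@H:4]1[CH:5]=[N:7][CH2:9][C@@H:8]1C#N` has a five-membered ring as drawn, running C4, C5, N7, C9, C8, with a double bond kept between C5 and N7.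

The saddle point and the minima on both sides were optimised at B3LYP-D3(BJ)/def2-SVP in the gas phase. The other levels are single points on those geometries.

Questions I want answered before quoting any number in group meeting. How high is the barrier at the geometry's own level? What do the other two levels make of the same saddle point? By how much, and in which direction, does each differ from the geometry's own level?

Convention for everything below: what follows is electronic energy at B3LYP-D3(BJ)/def2-SVP in the gas phase wherever nothing else is named, with each barrier counted from the separated molecules.

Barriers, with the geometry's own level to start: the calculation finds a barrier of 6.1 kcal/mol in electronic energy above the separated molecules at B3LYP-D3(BJ)/def2-SVP in the gas phase. Same basis set, dispersion term taken out of the name: on the same geometries there is a barrier of 14.0 kcal/mol in electronic energy above the separated molecules at B3LYP/def2-SVP//B3LYP-D3(BJ)/def2-SVP in the gas phase. Dispersion term kept, other basis set: here comes a barrier of 3.7 kcal/mol in electronic energy above the separated molecules at B3LYP-D3(BJ)/6-31G(d)//B3LYP-D3(BJ)/def2-SVP in the gas phase.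

Reaction energies, same order of levels. The geometry's own level has a -55.8 kcal/mol reaction energy in electronic energy between the separate, relaxed molecules of the two sides at B3LYP-D3(BJ)/def2-SVP in the gas phase. Next stands a -48.4 kcal/mol reaction energy in electronic energy between the separate, relaxed molecules of the two sides at B3LYP/def2-SVP//B3LYP-D3(BJ)/def2-SVP in the gas phase. The third level returns a -60.6 kcal/mol reaction energy in electronic energy between the separate, relaxed molecules of the two sides at B3LYP-D3(BJ)/6-31G(d)//B3LYP-D3(BJ)/def2-SVP in the gas phase.

Now the shifts against the geometry's own level, again in that order. In electronic energy in the gas phase, the change from B3LYP-D3(BJ)/def2-SVP to B3LYP/def2-SVP//B3LYP-D3(BJ)/def2-SVP raises the barrier, counted from the separated molecules, by 7.9 kcal/mol. In electronic energy in the gas phase, the change from B3LYP-D3(BJ)/def2-SVP to B3LYP-D3(BJ)/6-31G(d)//B3LYP-D3(BJ)/def2-SVP lowers the barrier, counted from the separated molecules, by 2.4 kcal/mol.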